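Question: in the step `COC[C:4](c1ccoc1)=[O+:7][BH3-:3]>>COC[C@H:4](c1ccoc1)[O:7][BH2:3]`, which bonds change, and how high is the barrier?

Answer: C4 is the carbon of the carbonyl group, and it bears two carbon groups. One is a methylene carbon carrying a methoxy group. The other is a furan ring, attached through a ring carbon that has no bond to the ring oxygen. That ring has five atoms, one of them oxygen, and none of its bonds stands among those that change.

O7, the carbonyl oxygen, is also bonded to B3, which holds three hydrogens, H3 among them. As drawn, O7 bears a formal positive charge and B3 a formal negative one, so the reactant is a borane bound through boron to the ketone oxygen. Two atoms, B3 and O7, stand between H3 and C4 along the chain of bonds. Nothing enters or leaves: reactant and product hold the same atoms, a single molecule on each side, so the hydrogen passes within the molecule.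

The product shows where it goes. The former H3 stands on C4, and B3 keeps its other two hydrogens and its bond to O7. C4 has three neighbours in the reactant and four in the product, with the former H3 as the new one, and the product is drawn with a defined configuration at that carbon. B3 has four neighbours in the reactant and three in the product. The formal charges on O7 and B3 are absent from the product as drawn. The drawn change is the reduction of the ketone carbon by a hydrogen from its own bound borane. The height of the barrier on this path is a matter for the calculation.

No structure was relaxed in a solvent: each number there rests on single points at the gas-phase geometries and is set against the gas phase; energies are electronic, at B3LYP-D3(BJ)/def2-SVP, the barrier counted from the minimum at the reactant end of the path; 0.5 kcal/mol or less counts as about the same. The calculation finds for this step a barrier of 15.6 kcal/mol in the gas phase. For acetonitrile, the conductor-like model raises the barrier by 2.6 kcal/mol; SMD raises it by 3.3 kcal/mol. For toluene, the conductor-like model raises the barrier by 1.5 kcal/mol; SMD raises it by 1.5 kcal/mol. Of the two solvents in the conductor-like model, acetonitrile gives the higher barrier, by 1.1 kcal/mol. Charges are IAO charges. H3 is the hydrogen drawn on boron B3, C4 the carbonyl carbon and O7 the carbonyl oxygen bound to B3; H3-C4 forms, B3-H3 breaks and C4-O7 drops to a single bond. The named atoms bear about as much charge, whatever its sign, at the transition state as at the reactant end of the path. In every 100 steps computed alike whose named atoms bear about as much charge, signs aside, at the transition state, acetonitrile in the conductor-like model lowers the barrier in 46, raises it in 18 and leaves it about the same in 36: this step belongs to the 18 with the higher barrier; in SMD acetonitrile raises this step's barrier.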